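If you change the one group on an aldehyde carbon, what happens to the barrier and to each of the two new bonds? Start with the reaction as drawn for one member of the pair: `F/[CH:4]=[CH:3]/[CH:7]=[CH2:2].C1COC([CH:1]=[O:5])O1>>F[C@@H:4]1[CH:3]=[CH:7][CH2:2][C@@H:1](C2OCCO2)[O:5]1`. The fluorinated diene `F/[CH:4]=[CH:3]/[CH:7]=[CH2:2]` meets an aldehyde. C2-C1 forms at the methylene end of the diene, C4-O5 forms at the end that carries fluorine, and a ring of six atoms closes. Along the way C1-O5, C2-C7 and C3-C4 each drop to a single bond, and C7-C3 rises to a double bond.

In this member the aldehyde is `[O:5]=[CH:1]C1OCCO1`, with a 1,3-dioxolan-2-yl group on C1. In the other member it is `[O:5]=[CH:1]c1ccccc1Cl`, with a 2-chlorophenyl group on C1. The diene stays the same.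

Where does the change sit? On C1 itself, which gains the new bond to C2. O5, bonded to C1, gains the other new bond, to C4. That leaves you with some open questions. What happens to the barrier? Does the new bond at C1 respond, the one at O5, or both? How evenly do the two bonds change in each member?

Before any energy, here are the ground rules: the level is ωB97M-V/def2-TZVP//B3LYP-D3(BJ)/def2-SVP in the gas phase, the energies are given in electronic energy and a barrier is counted from the separated molecules, unless something else is named. The members are compared by their exo transition states, and the endo ones are left out. Now for the barrier itself. In the calculation, from the 2-chlorophenyl member to the 1,3-dioxolan-2-yl member the barrier in electronic energy above the separated molecules at ωB97M-V/def2-TZVP//B3LYP-D3(BJ)/def2-SVP in the gas phase goes down by 5.7 kcal/mol, from 21.8 kcal/mol to 16.1 kcal/mol. The geometries come with energies of their own as well: the barrier in electronic energy above the separated molecules at B3LYP-D3(BJ)/def2-SVP in the gas phase for the 1,3-dioxolan-2-yl member, 9.7 kcal/mol, is lower than that for the 2-chlorophenyl member, 16.6 kcal/mol.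

Now look at the two transition states. Which bond do you ask about to begin with? Take C2-C1, at the carbon that carries the group. In the optimised structures, C2-C1 at the transition state of the 1,3-dioxolan-2-yl member, 2.08 Å, is shorter than that bond at the transition state of the 2-chlorophenyl member, 2.13 Å. Then comes the new bond at O5. Here C4-O5 at the transition state of the 1,3-dioxolan-2-yl member, 2.06 Å, is longer than that bond at the transition state of the 2-chlorophenyl member, 1.96 Å.

Lengths are one measure, and you also want a scale for how far the bonds have come: bond orders are Wiberg bond orders in the IAO basis, at B3LYP-D3(BJ)/def2-SVP. So how far have they come? By the computed bond orders, the mean share of their change in bond order that the two forming bonds have made at the transition state of the 2-chlorophenyl member, 40%, and that at the transition state of the 1,3-dioxolan-2-yl member, 36%, are about the same. And how evenly do they change? For this pair, the synchronicity at the transition state of the 2-chlorophenyl member, 0.91, is larger than that at the transition state of the 1,3-dioxolan-2-yl member, 0.80. Where on the path do the two saddle points stand? Computed for both, the transition state is early in both members.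

Where does the step end, once the ring is closed? For the two products, the reaction energy in electronic energy between the separate, relaxed molecules of the two sides at ωB97M-V/def2-TZVP//B3LYP-D3(BJ)/def2-SVP in the gas phase for the 2-chlorophenyl member, -35.4 kcal/mol, is higher than that for the 1,3-dioxolan-2-yl member, -41.2 kcal/mol.

And the bond lengths at the transition state, how do they go with the barrier?

In this pair the lower barrier in electronic energy above the separated molecules at ωB97M-V/def2-TZVP//B3LYP-D3(BJ)/def2-SVP in the gas phase goes with the longer C4-O5 distance at the transition state.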